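`C[CH:1]=[C:4]=O.FC(F)(F)[CH:3]=[O:9]`

What happens to the barrier of a ring closure when you change nothing but the group on C1? Let us take that question apart, and start with what you can read off the drawings.

Here is the methyl member as drawn: `C[CH:1]=[C:4]=O.FC(F)(F)[CH:3]=[O:9]>>C[C@H:1]1[C:4](=O)[O:9][C@H:3]1C(F)(F)F`. You have a ketene, `C[CH:1]=[C:4]=O`, and an aldehyde, `[O:9]=[CH:3]C(F)(F)F`, which carries a trifluoromethyl group. Which bonds have to change? Two bonds form. C1-C3 joins the carbon that bears the varied group to the aldehyde carbon, and C4-O9 joins the central ketene carbon to the aldehyde oxygen. C1-C4 drops to a single bond, and C3-O9 drops to a single bond. The product, `C[C@H:1]1[C:4](=O)[O:9][C@H:3]1C(F)(F)F`, holds a four-membered ring of three carbons and one oxygen. Walk round that ring and you pass C1, C4, O9 and C3, with the carbonyl oxygen standing outside on C4.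

Now, what differs from member to member? Look at the partners one by one. The aldehyde is the same in all four, and C3 carries the trifluoromethyl group throughout. The varied group stands directly on C1, a reacting atom, at one end of the new bond C1-C3, and C4 is its neighbour. In the methyl member, a carbon is bonded to C1. The bromo member, `O=[C:4]=[CH:1]Br`, the fluoro member, `O=[C:4]=[CH:1]F`, and the chloro member, `O=[C:4]=[CH:1]Cl`, each have a halogen atom in that place. You can therefore sort the four as drawn into one member with carbon on C1 and three with a halogen there.

So here is what stays open. How high is the barrier in each member? Does the reaction energy change along with it? How long is C1-C3 at the transition state? How far have the new bonds come, how evenly, and where does the charge sit?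

Take the climb itself. Barriers are counted from the separated molecules; unless something else is named they are given in electronic energy, in the gas phase, at ωB97M-V/def2-TZVP//B3LYP-D3(BJ)/def2-SVP. Set the methyl member beside the bromo member: the barrier in electronic energy above the separated molecules at ωB97M-V/def2-TZVP//B3LYP-D3(BJ)/def2-SVP in the gas phase for the methyl member, 17.7 kcal/mol, and that for the bromo member, 16.7 kcal/mol, are about the same. Now place the chloro member beside the fluoro member: the barrier in electronic energy above the separated molecules at ωB97M-V/def2-TZVP//B3LYP-D3(BJ)/def2-SVP in the gas phase for the chloro member, 16.2 kcal/mol, is higher than that for the fluoro member, 11.7 kcal/mol. Across the four members you get a range of 6.0 kcal/mol between the lowest and the highest value of the barrier in electronic energy above the separated molecules at ωB97M-V/def2-TZVP//B3LYP-D3(BJ)/def2-SVP in the gas phase in the series.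

What else changes from member to member? Begin with the energy of the whole reaction, from the separate molecules to the ring. In rising order of the reaction energy in electronic energy between the separate, relaxed molecules of the two sides at ωB97M-V/def2-TZVP//B3LYP-D3(BJ)/def2-SVP in the gas phase: the fluoro member, -48.0 kcal/mol; the chloro member, -40.4 kcal/mol, and the methyl member, -40.0 kcal/mol, about the same; the bromo member, -38.8 kcal/mol.

Next, geometry. Go to the transition state and take the distance between C1 and C3, the atoms at the two ends of the new carbon-carbon bond. In rising order of the length of C1-C3 at the transition state: the methyl member, 1.99 Å; the bromo member, 2.06 Å; the chloro member, 2.11 Å; the fluoro member, 2.22 Å. Does that distance go along with the barrier? Among the four members, in every pair that differs in both, the lower barrier in electronic energy above the separated molecules at ωB97M-V/def2-TZVP//B3LYP-D3(BJ)/def2-SVP in the gas phase goes with the longer C1-C3 distance at the transition state.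

Now turn to how far the bonds have changed. The bond orders are of Wiberg's kind, in the IAO basis and the charges are IAO charges, at B3LYP-D3(BJ)/def2-SVP. Where on the path do these saddle points stand? The transition state is early in all four members. Take the methyl and bromo members as a pair: the two forming bonds have made 32% of their change in bond order on average at the transition state of the methyl member, and the two forming bonds have made 30% of their change in bond order on average at the transition state of the bromo member. Then take the chloro and fluoro members: the two forming bonds have made 29% of their change in bond order on average at the transition state of the chloro member, and the two forming bonds have made 25% of their change in bond order on average at the transition state of the fluoro member. How evenly do the two new bonds share that change? In rising order of the synchronicity at the transition state: the methyl member, 0.62; the bromo member, 0.69; the chloro member, 0.76; the fluoro member, 0.82. Which of the two new bonds has come further in the methyl and bromo members? At the transition state of the methyl member, C1-C3 is further along than C4-O9, and C1-C3 is further along than C4-O9 at the transition state of the bromo member.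

Charges come at the end of our tour, and here the members are the contrast. Start at C1, the atom that holds the varied group: in rising order of the charge on C1 at the transition state: the bromo member, -0.37 e; the chloro member, -0.32 e; the methyl member, -0.28 e; the fluoro member, -0.03 e. Then move to C4, the carbon that takes the new bond to the aldehyde oxygen. The calculation sets C4 with a charge of 0.52 e at the transition state of the methyl member beside C4 with a charge of 0.51 e at the transition state of the bromo member. It also sets C4 with a charge of 0.49 e at the transition state of the chloro member beside C4 with a charge of 0.45 e at the transition state of the fluoro member. Now look at O9, the aldehyde oxygen itself: in rising order of the charge on O9 at the transition state: the methyl member, -0.53 e; the bromo member, -0.47 e, and the chloro member, -0.45 e, about the same; the fluoro member, -0.42 e. Does the charge on O9 go along with the barrier? Among the four members, in every pair that differs in both, the lower barrier in electronic energy above the separated molecules at ωB97M-V/def2-TZVP//B3LYP-D3(BJ)/def2-SVP in the gas phase goes with the less negative charge on O9 at the transition state.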